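`[c:4]1([cH:7]cc[cH:12][c:11]1[C:5]([O:1]C)=O)-[n:8]1[c:10]([C:3](Nc2ccc(cc2)S(=O)(N2CCCC2)=O)=[O:9])cc(C(F)(F)F)[n:6]1`

Start with the groups beside the bond N8-C4, which joins the five-membered ring to the benzene ring: `[c:4]1([cH:7]cc[cH:12][c:11]1[C:5]([O:1]C)=O)-[n:8]1[c:10]([C:3](Nc2ccc(cc2)S(=O)(N2CCCC2)=O)=[O:9])cc(C(F)(F)F)[n:6]1`

Next to the axis, N6 is bare, C10 bears an acyl carbon, C7 bears a hydrogen and C11 bears an acyl carbon. No bond forms or breaks: this is a rotation about the bond that joins two aromatic rings, by way of the flat form. Which edge meets which? At the saddle point C10 faces C7 and N6 faces C11. The source of both energies and geometries is OrbMol v2, which is a neural network potential.

The forecaster saw each ring carrying one bulky neighbour of the pivot bond, the ester at C11 and the anilide carbonyl at C10, each paired with a small partner, and judged this the easy passage. The amide at C10 was taken to press against the hydrogen on C7, the ester at C11 to sit near the lone pair on N6, and the five-membered ring to splay both contacts open. Even so, the forecaster reasoned, the amide had to rotate out of the plane of its ring to avoid that hydrogen. The ester also had to turn its carbonyl oxygen away from the lone pair on N6, which cost conjugation and added electrostatic repulsion. Those two penalties were added up to a moderate barrier, above that of a single ortho group and far below that of a locked axis. The start was pictured as strongly twisted, with ester and amide lying face to face across the axis. The amide hydrogen was thought to reach toward the ester carbonyl there, an attraction lost on flattening that lifted the barrier somewhat.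

Which passage did the calculation follow? Only this passage was computed, not the one that brings C10 past C11. How far does the axis turn? At the saddle point the twist of one ring against the other comes to 3°; it is about 50° before the turn and about 70° after the turn. At the saddle point the torsion angle C10-N8-C4-C11 comes to 174°. The potential was trained to match ωB97M-V with def2-TZVPD.

Now look at the contacts, and you find the tightest spots on each edge. On the edge where C10 faces C7, the closest contact at the transition state is O9···H7 at 2.18 Å. Where N6 passes C11, N6···C5 closes to 2.55 Å at the saddle. The angle N8-C4-C11 reads 120° at the saddle point, against 124° before the turn and 120° after the turn. What else moves? C5-C11 turns as well on the way. The group joined through C10-C3 turns as well.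

Energies are gas-phase electronic energy, measured from the first minimum. The path climbs over a saddle point 11.3 kcal/mol above the start. The path was traced from one initial conformer. Where does the path end? Counted from the start, the final form is 2.4 kcal/mol higher. From that end you face a barrier of 8.9 kcal/mol for the way back.

Now hold the forecast against these results. The guess of 9.0 kcal/mol for the barrier came out 2.3 kcal/mol too low. On the twist at the start the forecaster named 68°, which is about 18° too wide.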